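In `N[C@@H:6]([C:5]#[N:1])[CH2:8][CH3:7]` the carbon C6 carries four different things: an amino group, the cyano group made of C5 and N1, a hydrogen, and an ethyl chain made of C8 and C7. The hydrogen H7 sits on the terminal carbon C7. Counting round from N1 through C5, C6, C8 and C7 to H7 gives six atoms, and these six form the ring of the transition state. The products are `[CH2:7]=[CH2:8]` and `[NH:1]=[C:5]=[CH:6]N`. To reach them, N1-H7 forms, C7-H7 breaks and C8-C6 breaks. Along with this, C7-C8 rises to a double bond, C6-C5 rises to a double bond, and the triple bond of the cyano group is drawn as a double bond in the product.

What would one expect from the structures alone? The forecaster reasoned that the ethyl chain offers only an unactivated hydrogen. It thought that the nitrile nitrogen should be a reluctant acceptor. It argued that giving up the triple bond for a cumulated system should be costly, and that the amino group on C6 should ease the cleavage somewhat through conjugation with the developing double bond. On the sequence, the forecaster expected the hydrogen transfer to run ahead, with the carbon-carbon bond expected to lengthen only once the nitrogen had begun to accept the hydrogen. The forecaster judged the step to be strongly endothermic, so the transition state should resemble the products. The forecaster pictured the two bond changes as one continuous motion, so that the path should run in a single stage.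

Two conventions are needed for following the path. On energies: unless something else is named, an energy here is an electronic energy at B3LYP-D3(BJ)/def2-SVP in the gas phase, and a barrier is counted from the minimum at the reactant end of the path. On bonding: by bond order is meant the Wiberg bond order in the IAO basis.

The place to look near the start of the stretch is the gap between the nitrogen and the hydrogen it is to receive, beside the two bonds that are to be given up. The calculation gives the following there: 3% into the stretch of the path in which the bonds change, the electronic energy at B3LYP-D3(BJ)/def2-SVP in the gas phase stands at 21.3 kcal/mol above the minimum at the reactant end of the path; N1-H7 is 1.96 Å long (bond order 0.04), C7-H7 is 1.10 Å long (0.92), C8-C6 is 1.70 Å long (0.89).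

The next thing to look at is how the same three contacts stand midway through the stretch. According to the calculation, 50% into that stretch the energy stands at 55.8 kcal/mol; N1-H7 is 1.55 Å long (bond order 0.17), C7-H7 is 1.15 Å long (0.74), C8-C6 is 2.25 Å long (0.57).

Where does the top of the path lie? By the calculation, the transition state comes at 63% of the stretch of the path in which the bonds change. On its position: the blind forecast that the transition state would be late holds: judged by how far the bond changes have come, the transition state is late. For the two bonds that are given up, the calculation finds that at the transition state, C8-C6 and C7-H7 are about equally far along.

How high is the top? The calculation gives a 63.9 kcal/mol barrier in electronic energy above the minimum at the reactant end of the path at B3LYP-D3(BJ)/def2-SVP in the gas phase. On the same geometries the second method gives a 72.7 kcal/mol barrier in electronic energy above the minimum at the reactant end of the path at ωB97M-V/def2-TZVP//B3LYP-D3(BJ)/def2-SVP in the gas phase. As to the height, the blind forecast of 58.0 kcal/mol for the barrier in electronic energy above the minimum at the reactant end of the path at B3LYP-D3(BJ)/def2-SVP in the gas phase came out 5.9 kcal/mol too low.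

Do the bonds change one by one? The calculation locates each of the three: C8-C6 reaches half of its change at 55% of the stretch of the path in which the bonds change, C7-H7 reaches half of its change at 59% of that stretch, and N1-H7 reaches half of its change at 60% of that stretch. On the sequence: the blind forecast that N1-H7 would change before C8-C6 along the path is one that the numbers lean against: they put C8-C6 ahead, though not by enough on every measure for a firm call. On the shape of the path: the forecast that the path would run in one stage holds: the path has a single stage.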